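Here is the step you have on the board today, with nothing but the drawing to go on: `c1(cc2c(c(no2)C2CCN(CC2)CCCCO[c:7]2ncc[c:8]([cH:1]2)C(NC)=O)cc1)F.[CH3:9]>>N(C(=O)[C:8]1=CC=N[C:7](OCCCCN2CCC(CC2)c2noc3c2ccc(c3)F)[C@@H:1]1[CH3:9])C`. The forecaster's first thought was that C1 would turn tetrahedral and that the ring would stop being aromatic. The drawing shows an addition of a small carbon radical to a carbon of a six-membered aromatic ring.

What would that cost? The forecaster reasoned that the price paid by the ring should be largely repaid by the strong new carbon-carbon sigma bond. It expected an early transition state with a long forming bond.

And what should the substituents do? The forecaster argued that the amide on C8 should stabilise the developing radical through its carbonyl. The alkoxy group on C7 was thought to add a lone-pair donor at another spin-bearing position. The forecaster judged that the ring nitrogen would suit the weakly nucleophilic methyl radical.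

What about the two groups flanking C1? The forecaster reasoned that the methyl radical would come in from above the ring, so hindrance should be small. The forecaster concluded that the barrier should sit somewhat below that of an unsubstituted ring. It expected the forming bond to be typical of an early methyl addition.

Now to the energies: gas-phase electronic energy is meant, measured from the separate molecules. OrbMol v2 (a neural network potential) gave both geometries and energies.

What is the barrier, then? The computation returns a 4.3 kcal/mol barrier. The blind forecast of 7.5 kcal/mol for the barrier was 3.2 kcal/mol too high. The path started from a single starting conformer.

And the energy of the whole step? The step comes with a reaction energy of -26.6 kcal/mol between the separate, relaxed molecules of the two sides.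

Now you turn to the geometry. Read the drawing once more: in the product C1-C9 forms, C7-C1 and C8-C1 each drop to a single bond, and the unpaired electron is drawn on C7. What do those ring bonds look like in the molecule you begin with? The substrate has C7-C1 of length 1.40 Å at the path's start and C8-C1 at 1.37 Å at the path's reactant end.

And on the other side of the arrow? The optimised structure shows a C7-C1 separation of 1.50 Å at the path's product end and C8-C1 at 1.50 Å at the product end of the path, along with C1-C9 measuring 1.55 Å at the product end of the path.

Where do the ring bonds stand at the top of the barrier? The computed values are C7-C1 at 1.42 Å at the saddle point and C8-C1 at 1.39 Å at the saddle point.

What about the new bond itself? Here you have C1-C9 measuring 2.25 Å in the transition structure. The guess of 2.30 Å for C1-C9 turned out 0.05 Å too long. The potential imitates ωB97M-V/def2-TZVPD. To match DFT on similar steps, the energy of the separated reactants was raised by four tenths of a kcal/mol.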